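Start at the reactant end of the path, where no bond has yet started to change. The one molecule there is `CCC[C@H:4]([CH3:2])[O:6][C:7](C)=[O:1]`, an acetate ester of a secondary alcohol.

What becomes of this molecule? The reaction as drawn is `CCC[C@H:4]([CH3:2])[O:6][C:7](C)=[O:1]>>CCC[CH:4]=[CH2:2].C[C:7](=[O:6])[OH:1]`. The step drawn here, read from left to right, is an ester pyrolysis (syn elimination of an acid from a carboxylic or carbonic ester).

Which groups sit on the reacting atoms? C4 is a stereocentre as drawn, and it bears one hydrogen, a propyl chain, the methyl carbon C2 and the ester oxygen O6. C2 is a plain methyl group, and H2 is one of its three hydrogens. O6 links C4 to the carbonyl carbon C7. C7 bears the carbonyl oxygen O1 and a methyl group of its own. Beyond the ester group the molecule holds carbon and hydrogen alone, in open saturated chains.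

What stands at the product end? There are two molecules. One is the alkene `CCC[CH:4]=[CH2:2]`, a pentene whose double bond lies at the end of the chain. Its C2 is now a methylene end, and its C4 bears one hydrogen and the propyl chain, so the stereocentre is gone. The other is acetic acid, `C[C:7](=[O:6])[OH:1]`, in which the methyl group on C7 stays in place.

Which bonds form and which break? One bond forms: H2-O1 is the new bond, which puts H2 on the former carbonyl oxygen. Two bonds break: H2-C2 breaks, and C4-O6 breaks, which parts the alkyl chain from the ester oxygen.

Which bonds change their order? Three do. C2-C4 rises to a double bond, and this is the alkene of the product. O6-C7 rises to a double bond, so the former ester oxygen becomes the carbonyl oxygen of the acid. C7-O1 drops to a single bond, so the former carbonyl oxygen becomes the hydroxyl oxygen.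

Which atoms take part in all this? Six do: H2, O1, C7, O6, C4 and C2. At the saddle point these reacting atoms form a ring of six atoms.

Energies are electronic, at B3LYP-D3(BJ)/def2-SVP in the gas phase, counted from the minimum at the reactant end of the path; how far a bond has come means the share made of its change in Wiberg bond order between the path's two ends. The step has a barrier of 43.4 kcal/mol and a reaction energy of +13.1 kcal/mol. The saddle point in numbers: H2-O1 1.31 Å (bond order 0.36), H2-C2 1.31 Å (bond order 0.48) and C4-O6 2.06 Å (bond order 0.32).

At the saddle point the three forming and breaking bonds have come 54% of their way on the mean; its class, 54 steps computed alike, has a median of 53%, with eight of ten from 50% to 55%: this step lies at the upper edge of that span, within a point of its end. Up to a reaction energy of +9.6 kcal/mol, their median, these steps make up the less uphill half, with saddle points at a median of 52%; the other half at 54%: 2 points apart, the less uphill half the less far along, but step by step the tie is weak (a correlation of +0.35 between reaction energy and progress; under +0.50): in this class the two halves do not part clearly; this step is of the more uphill half. Its class beside two others computed alike, in the order of their median reaction energies; each gives that median and the median of how far the bonds have come at the saddle points: a 1,3-dipolar cycloaddition of a diazo compound to an alkyne, 233 steps: -44.0 kcal/mol, 27%; a [3,3]-sigmatropic rearrangement of an allylic imidate to an amide (the Overman type), 90 steps: -19.1 kcal/mol, 45%; this step's class, 54 steps: +9.6 kcal/mol, 53%. In this step's class the bonds have come within 3 points of the class's median in eight of ten or more of the steps: so much to allow for on a next step of the class.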